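`Clc1cccc(/[C:6]([CH:10]=[CH2:1])=[CH:3]/[CH:7]=[CH:9]\[CH3:5])c1`

The bonds that have to be made and broken, H5-C1 and H5-C5, stand in the labelled reaction `Clc1cccc(/[C:6]([CH:10]=[CH2:1])=[CH:3]/[CH:7]=[CH:9]\[CH3:5])c1>>Clc1cccc([C:6](=[CH:10]/[CH3:1])/[CH:3]=[CH:7]\[CH:9]=[CH2:5])c1`. As drawn, from left to right, this step is a [1,7]-sigmatropic hydrogen shift. The reactant is an open chain of seven carbon atoms, running C5, C9, C7, C3, C6, C10, C1, in which three double bonds, C9-C7, C3-C6 and C10-C1, alternate with the single bonds C5-C9, C7-C3 and C6-C10. C5 is the carbon of a methyl group and holds H5 beside two further hydrogens. C1, at the opposite end of the chain, is a methylene end with two hydrogens. C9, C7, C3 and C10 each carry one hydrogen. C6 carries none; its remaining substituent is a benzene ring of six carbons with a chlorine atom meta to the chain. H5 is the one atom that changes partners: H5-C5 breaks and H5-C1 forms. Every carbon-carbon bond of the chain changes its order as well: C5-C9 rises to a double bond, C9-C7 drops to a single bond, C7-C3 rises to a double bond, C3-C6 drops to a single bond, C6-C10 rises to a double bond and C10-C1 drops to a single bond. The benzene ring and its chlorine atom take part in none of these changes. The product `[CH2:5]=[CH:9]/[CH:7]=[CH:3]\[C:6](=[CH:10]/[CH3:1])c1cccc(Cl)c1` again holds three double bonds, now C5-C9, C7-C3 and C6-C10, with a methylene end at C5 and a methyl group, holding H5, at C1. Gas phase, electronic energies, barriers from the reactant at its lowest located minimum; the geometries come from B3LYP-D3(BJ)/def2-SVP. At B3LYP-D3(BJ)/def2-SVP this step's barrier is 21.8 kcal/mol, at B3LYP-D3(BJ)/def2-TZVP 23.8 kcal/mol: a move by +2.0 kcal/mol. Over 151 steps of the class, computed alike, that change has a median of +2.1 kcal/mol; its middle eight tenths run from +1.8 kcal/mol to +2.7 kcal/mol: this step lies inside that span. In eight of ten or more of these steps the class's median, added to the barrier at B3LYP-D3(BJ)/def2-SVP, gave the barrier at B3LYP-D3(BJ)/def2-TZVP to within 0.6 kcal/mol: on a next step of the class computed alike allow for that much. For this step the sum is 23.9 kcal/mol and the barrier at B3LYP-D3(BJ)/def2-TZVP 23.8 kcal/mol: 0.1 kcal/mol apart, within the allowance.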